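The step is drawn here: `[RhH:1]<-1(<-[C-]#[O+])(<-[P](c2ccccc2)(C)C)(<-[CH2:5]=[CH:4]1C[C@H](O)c1ccc(cc1)OCCCN1CCCCC1)<-[C-:3]#[O+]>>[Rh:1]([C@@H:4](C[C@H](O)c1ccc(cc1)OCCCN1CCCCC1)[CH3:5])(<-[C-]#[O+])(<-[P](C)(c1ccccc1)C)<-[C-:3]#[O+]` Begin at the far end of the tail, with a piperidine ring. Its nitrogen carries a run of methylene groups that ends at an ether oxygen. That oxygen sits on a benzene ring, and para to it the ring carries a carbon with a hydroxyl group. This carbon is a stereocentre, and the drawing gives it the same configuration at both ends of the step. A methylene group leads from it to C4, which is double bonded to the terminal carbon C5. This alkene holds side-on to Rh1, and Rh1 also carries H1. The ligands on Rh1 at the start include dimethylphenylphosphine and two carbon monoxide ligands. What happens here is a hydride shift from rhodium to the end carbon of a bound alkene. As drawn, C5-H1 forms, and Rh1-H1 and Rh1-C5 break. Behind energies and structures stands the neural network potential OrbMol v2.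

The drawing leaves some questions open. Does the alkene already lie ready to receive the hydrogen, or must it turn first? How far has H1 travelled at the transition state, and how firmly does the metal still hold both alkene carbons there? Does the alkene keep its double bond at that point, and does the carbon monoxide at C3 respond?

At the start the alkene lies across the line from Rh1 to H1, so its turn is part of the climb. Rh1-H1 goes from 1.56 Å before the step to 1.63 Å at the saddle, and C5-H1 is 1.61 Å at the saddle point and 1.09 Å after the step. At the saddle point Rh1-C5 stands at 2.26 Å, while Rh1-C4 is 2.15 Å at the saddle. The angle C4-Rh1-H1 measures 79° in the transition structure, and the angle Rh1-H1-C5 is 89° in the transition state. C4-C5 is 1.39 Å before the step, 1.42 Å in the transition structure and 1.53 Å after the step. Rh1-C3 is 1.93 Å before the step, 1.97 Å at the transition state and 1.90 Å after the step. In the end form, Rh1 holds C4 through a single bond, and C5 has become a methyl group. The tail and its amine take no part in these bond changes.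

OrbMol v2 approximates ωB97M-V/def2-TZVPD; a small network taught at that level on like steps corrected the electronic energies. How tall is the pass, and where does the step end? The measure is gas-phase electronic energy, from the starting form. This step carries a 14.4 kcal/mol barrier. The barrier is that of one starting conformer. The second minimum sits 4.3 kcal/mol below the first. Forms with the ligands rearranged were not computed. The electronic energies hold no zero-point energy, and a hydrogen moves in this step.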